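Bonds to make and break in `Fc1cccc([C:4]#[N+:2][S-:5])c1.CS[CH:9]=[CH2:7]>>CS[C@@H:9]1[S:5][N:2]=[C:4](c2cccc(F)c2)[CH2:7]1`: C4-C7 forms, S5-C9 forms, C4-N2 drops to a double bond and C7-C9 drops to a single bond. Note for later: nothing on that list breaks outright, and the two changes of order stay inside bonds that survive into the product.

Left partner: `Fc1cccc([C:4]#[N+:2][S-:5])c1`, a nitrile sulfide. Reading along its chain gives the aryl ring, C4, N2 and S5, with a triple bond between C4 and N2, a formal plus on N2 and a formal minus on S5. The aryl ring carries its fluorine meta to C4. Right partner: `[CH2:7]=[CH:9]SC`, a vinyl sulfide. C9 bears the methylthio group and one hydrogen, C7 is the methylene end, and the double bond runs between them.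

Which end goes to which end? As drawn, the carbon end of the chain, C4, takes up C7, and the sulfur end, S5, takes up C9. So the methylthio group lands on the carbon next to the ring sulfur, and the methylene carbon lands between C9 and C4.

The product `CS[C@H:9]1[CH2:7][C:4](c2cccc(F)c2)=[N:2][S:5]1` holds a five-membered ring. Walk round it: C9, S5, N2, C4, C7, and back to C9. The nitrogen-sulfur bond is carried over unchanged as drawn, and the aryl ring stays on C4. The formal charges are gone: nitrogen and sulfur are both neutral in the drawn product. C9 is now a stereocentre, drawn with one configuration, and C7 is a ring methylene. The methylthio sulfur keeps its bonds to C9 and to the methyl carbon on both sides of the arrow.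

Both new bonds form in this one step. How high is its barrier?

Energies are electronic, at B3LYP-D3(BJ)/def2-SVP; the barrier is counted from the complex of the two partners; each number in a solvent rests on single points at the gas-phase geometries and is set against the gas phase; 0.5 kcal/mol or less counts as about the same.

The calculation finds a barrier of 11.4 kcal/mol in the gas phase for this step.

For acetonitrile, the conductor-like model lowers the barrier by 0.1 kcal/mol; SMD lowers it by 0.4 kcal/mol: both count as about the same as in the gas phase.

For toluene, the conductor-like model lowers the barrier by 0.1 kcal/mol; SMD lowers it by 0.1 kcal/mol: both count as about the same as in the gas phase.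

Acetonitrile and toluene leave the barrier about where the other does, 0.0 kcal/mol apart, both in the conductor-like model.

The charges are IAO charges.

The labelled atoms are, as drawn, C4, N2 and S5 of the nitrile sulfide and C7 and C9 of the vinyl sulfide; at them C4-C7 and S5-C9 form, C4-N2 drops to a double bond and C7-C9 drops to a single bond.

The labelled atoms bear about as much charge, whatever its sign, at the transition state as at the reactant end of the path.

Of every 100 steps computed alike whose labelled atoms bear about as much charge, signs aside, at the transition state, acetonitrile in the conductor-like model lowers the barrier in 48, leaves it about the same in 35 and raises it in 17: this step is one of the 35 with about the same barrier; in SMD acetonitrile leaves this step's barrier about the same.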